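`Cl[C:4]#[N+:9][O-:2].C[C:5](c1ncco1)=[O:3]`

Look at what sits on the reacting atoms: a chlorine on C4, and on C5 a methyl group and an oxazole ring, joined through its carbon between nitrogen and oxygen: `Cl[C:4]#[N+:9][O-:2].C[C:5](c1ncco1)=[O:3]>>C[C@:5]1(c2ncco2)[O:2][N:9]=[C:4](Cl)[O:3]1`. As drawn, from left to right, this step is a 1,3-dipolar cycloaddition of a nitrile oxide to a carbonyl group. What is each molecule? The first has C4 triple-bonded to N9, with the formal positive charge on N9 and the formal negative charge on O2, its terminal oxygen. The second is a ketone, with O3 double-bonded to C5. Which bonds change? Two bonds form: C4-O3 and O2-C5. O3-C5 drops to a single bond, and C4-N9, triple as drawn, is a double bond in the product. What is new in the product? You get a five-membered ring that holds both oxygens, and no formal charges remain. C4 now bears its chlorine, O3 and N9, while C5, with two oxygens beside its methyl group and oxazole ring, is a stereocentre as drawn. Barriers from the separated molecules, in electronic energy, in the gas phase, on geometries optimised at B3LYP-D3(BJ)/def2-SVP. -5.7 kcal/mol: by so much this step's barrier moves from B3LYP/def2-SVP, 12.5 kcal/mol, to B3LYP-D3(BJ)/def2-SVP, 6.8 kcal/mol. The moves of 74 steps computed alike in its class have the median -5.5 kcal/mol; eight of ten moves range from -6.6 kcal/mol to -4.8 kcal/mol: this step lies inside that span. Take what B3LYP/def2-SVP gives for the barrier of a next step computed alike, add the class's median, and the result estimates the B3LYP-D3(BJ)/def2-SVP barrier within an allowance of 1.1 kcal/mol: in the class itself that held for eight of ten or more of the steps. Taken as it is, this step's barrier at B3LYP/def2-SVP misses the one at B3LYP-D3(BJ)/def2-SVP by 5.7 kcal/mol; the class's median added gives a sum of 7.0 kcal/mol, 0.2 kcal/mol away: within the allowance. This step belongs to the 74 steps counted.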